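In `c1csc(/[CH:8]=[CH:4]/[CH:9]=[CH2:7])c1.FC(F)[CH:2]=[O:5]>>FC(F)[C@@H:2]1[C@H:8](c2cccs2)[CH:4]=[CH:9][CH2:7][O:5]1`, a thiophene ring stands on C8, one end of the diene, and the other end, C7, is a methylene end. The inner carbons C4 and C9 each carry one hydrogen. The aldehyde carbon C2 bears the difluoromethyl group and is double-bonded to O5. The step drawn here, read from left to right, is a hetero-Diels-Alder reaction of a diene with a heterodienophile. Two bonds form, C8-C2 and C7-O5. C4-C9 rises to a double bond, while C8-C4, C9-C7 and C2-O5 each drop to a single bond. The product is a six-membered ring containing one oxygen. The transition state in question is endo, and its reacting atoms form a ring of six. How high does that saddle point lie, and how does the number depend on the kind of energy and the level of theory? Unless the sentence names something else, read every energy as electronic energy at ωB97M-V/def2-TZVP on geometries from B3LYP-D3(BJ)/def2-SVP in the gas phase and every barrier as measured from the separated molecules. On this footing, the calculation finds a barrier of 22.6 kcal/mol in electronic energy above the separated molecules at ωB97M-V/def2-TZVP//B3LYP-D3(BJ)/def2-SVP in the gas phase.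

The bare electronic energy is the starting point. Zero-point energy brings a barrier of 24.8 kcal/mol in electronic energy with zero-point energy above the separated molecules at ωB97M-V/def2-TZVP//B3LYP-D3(BJ)/def2-SVP in the gas phase. The enthalpy of activation is the difference in enthalpy between the transition state and the separated reactants. For this step, the enthalpy term appears as a barrier of 23.7 kcal/mol in enthalpy above the separated molecules at ωB97M-V/def2-TZVP//B3LYP-D3(BJ)/def2-SVP in the gas phase. Free energy in its harmonic form gives a barrier of 38.9 kcal/mol in free energy (harmonic, 1 atm) above the separated molecules at ωB97M-V/def2-TZVP//B3LYP-D3(BJ)/def2-SVP in the gas phase. With the low modes treated after Grimme, the step has a barrier of 39.5 kcal/mol in free energy (low modes after Grimme, 1 atm) above the separated molecules at ωB97M-V/def2-TZVP//B3LYP-D3(BJ)/def2-SVP in the gas phase. The standard state comes next, first for the harmonic treatment, with a barrier of 37.1 kcal/mol in free energy (harmonic, 1 M) above the separated molecules at ωB97M-V/def2-TZVP//B3LYP-D3(BJ)/def2-SVP in the gas phase. The treatment after Grimme then gives a barrier of 37.6 kcal/mol in free energy (low modes after Grimme, 1 M) above the separated molecules at ωB97M-V/def2-TZVP//B3LYP-D3(BJ)/def2-SVP in the gas phase.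

What happens when the geometries stay fixed and the level of theory changes? Level after level on the same structures (the saddle point and the minima on both sides, from B3LYP-D3(BJ)/def2-SVP), the barrier in electronic energy above the separated molecules in the gas phase reads 16.4 kcal/mol at B3LYP-D3(BJ)/def2-SVP, 16.1 kcal/mol at B3LYP-D3(BJ)/6-31G(d), 19.5 kcal/mol at PBE0-D3(BJ)/def2-TZVP, 23.0 kcal/mol at ωB97X-D/6-311+G(d,p) and 22.6 kcal/mol at ωB97M-V/def2-TZVP. Each shift can also be read against the level of the geometries. Within the same functional, going from B3LYP-D3(BJ)/def2-SVP to B3LYP-D3(BJ)/6-31G(d)//B3LYP-D3(BJ)/def2-SVP, in electronic energy in the gas phase, moves the barrier, counted from the separated molecules, by 0.3 kcal/mol: the two values count as about the same. With a new functional as well, going from B3LYP-D3(BJ)/def2-SVP to PBE0-D3(BJ)/def2-TZVP//B3LYP-D3(BJ)/def2-SVP, in electronic energy in the gas phase, raises the barrier, counted from the separated molecules, by 3.1 kcal/mol. In the remaining comparison, going from B3LYP-D3(BJ)/def2-SVP to ωB97X-D/6-311+G(d,p)//B3LYP-D3(BJ)/def2-SVP, in electronic energy in the gas phase, raises the barrier, counted from the separated molecules, by 6.6 kcal/mol.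

Where does the step lead? The path has a reaction energy that comes to -21.5 kcal/mol in electronic energy between the minima at the two ends of the path at B3LYP-D3(BJ)/def2-SVP in the gas phase. The step has a reaction energy that comes to -24.8 kcal/mol in electronic energy between the minima at the two ends of the path at ωB97M-V/def2-TZVP//B3LYP-D3(BJ)/def2-SVP in the gas phase.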